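In the reaction drawn as `[H]/N=[C:6]1\[N:1]=[C:3](C)C[CH:4]1C>>C[C:3]1([N:1]=[C:6]=N)C[CH:4]1C`, a methyl group sits on C3, a second methyl group and a hydrogen sit on C4, and an imino group, its nitrogen bearing one hydrogen, sits on C6 outside the ring. What is called its class here: steps of two public data sets, computed anew, whose bonds form, break and change in order between the same elements and in the same pattern as this one's.

The reactant `[H]/N=[C:6]1\[N:1]=[C:3](C)C[CH:4]1C` is a five-membered ring of one nitrogen and four carbons. The ring runs from C6 through N1 to C3, on through an unlabelled methylene carbon to C4, and from C4 back to C6. Two double bonds are drawn in this molecule: one between N1 and C3 inside the ring, and one from C6 to the imino nitrogen outside it. C6 therefore has three neighbours, namely N1, C4 and the imino nitrogen, while C4 is a saturated carbon. The methylene carbon bears no substituent and keeps both of its bonds in this step, and the imino hydrogen stays on its nitrogen.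

One bond forms and one breaks. C4-C3 forms, joining two ring carbons that the methylene carbon already links. C4-C6 breaks, which opens the five-membered ring at the carbon bearing the imino group. C6-N1 rises to a double bond, and C3-N1 drops to a single bond. At the saddle point the reacting atoms C3, C4, C6 and N1 form a ring of four atoms.

The product `C[CH:4]1C[C:3]1(C)[N:1]=[C:6]=N` has a new three-membered ring of C3, C4 and the methylene carbon. C3 now bears N1 beside its methyl group, and C6 stands outside the ring as the central carbon of a carbodiimide chain, with a double bond to N1 and another to the imino nitrogen.

Barriers from the minimum at the reactant end of the path, in electronic energy, in the gas phase, on geometries optimised at B3LYP-D3(BJ)/def2-SVP. +2.6 kcal/mol: by so much this step's barrier moves from M06-2X/def2-TZVP, 82.8 kcal/mol, to ωB97M-V/def2-TZVP, 85.4 kcal/mol. Its class, 135 steps computed alike, has a median of +0.7 kcal/mol for that change, with eight of ten from -1.7 kcal/mol to +2.5 kcal/mol: this step lies over the upper end of that span. A next step of this class computed alike: its barrier at M06-2X/def2-TZVP plus the class's median, give or take 2.4 kcal/mol, is what to expect at ωB97M-V/def2-TZVP: it held in eight of ten or more of these steps. On this step itself 82.8 kcal/mol with the median added gives 83.5 kcal/mol, 1.9 kcal/mol from the 85.4 kcal/mol at ωB97M-V/def2-TZVP: within that allowance; the allowance is the longer of the span's two sides, so a step beyond the span's nearer end can still lie within the allowance; with nothing added the two barriers lie 2.6 kcal/mol apart; this step is itself among the 135 steps counted.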